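In `C[C:3]#[N+:8][CH2-:9].COC(=O)O[CH:6]=[CH2:5]>>COC(=O)O[C@H:6]1[CH2:9][N:8]=[C:3](C)[CH2:5]1` two bonds have to be made, C3-C5 and C9-C6. The step drawn here, read from left to right, is a 1,3-dipolar cycloaddition of a nitrile ylide to an alkene. The nitrile ylide on the left is drawn with a positive formal charge on N8 and a negative one on C9, its methylene end. Its other end, C3, bears the methyl group and carries a triple bond to N8. The alkene partner is methyl vinyl carbonate: C5 is its unsubstituted methylene end, and C6 carries one hydrogen and the oxygen that links it to the carbonate group. The single molecule on the right is a neutral cyclic imine. Its five-membered ring holds four carbons and one nitrogen. The new bond C3-C5 joins the methyl-bearing end of the ylide to the unsubstituted end of the alkene. The new bond C9-C6 joins the methylene end of the ylide to the alkene carbon that bears the carbonate oxygen. No bond is lost outright as drawn. C5-C6 drops to a single bond, and the carbon-nitrogen triple bond of the ylide appears as a carbon-nitrogen double bond in the product. The formal charges of the ylide are gone on the right. C6 is a stereocentre in the product, drawn with one configuration. In this class two molecules become one; the level is B3LYP-D3(BJ)/def2-SVP in the gas phase, for geometries and harmonic frequencies too; each reaction energy is the difference between the separate, relaxed molecules of the two sides: what the product side has, less what the reactant side has. This step's reaction energy: -73.0 kcal/mol in electronic energy, -67.2 kcal/mol with zero-point energy; the correction is +5.8 kcal/mol. Every vibration keeps some energy even at absolute zero, its zero-point energy; one molecule made from two has more vibrations than the two had together. For the 22,029 computed steps of whatever class in which two molecules become one, the largest with 28 non-hydrogen atoms, +4.5 kcal/mol is the median correction, and from +3.4 kcal/mol to +5.6 kcal/mol lie four in five; so a step of no known class is estimated by its electronic reaction energy plus 4.5 kcal/mol, with 1.1 kcal/mol as the margin. That margin comes from the classes counted, most of them cycloadditions, and holds less often outside them. Counting this class alone, 262 steps give a median correction of +6.1 kcal/mol, four in five between +5.6 kcal/mol and +6.6 kcal/mol; this step lies inside that range. The class's rule gives a further step's reaction energy with zero-point energy as its electronic reaction energy plus 6.1 kcal/mol, give or take 0.5 kcal/mol, that range's farthest reach from its median; the two margins come from how far the corrections scatter; the error of the level itself is in neither. The coarser rule, worked on this step, gives -68.5 kcal/mol where the calculation has -67.2 kcal/mol: 1.3 kcal/mol apart, outside the coarser rule's margin of 1.1 kcal/mol. Worked with the class's median, -73.0 kcal/mol plus 6.1 kcal/mol comes to -66.9 kcal/mol, 0.3 kcal/mol from the computed -67.2 kcal/mol, inside the class's margin of 0.5 kcal/mol; on this step the class's rule is the closer of the two. This step's electronic reaction energy is better taken from ωB97M-V/def2-TZVP, which on the same geometries gives -80.5 kcal/mol.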